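Notes to self on `CC[C:7](=O)[NH:8][CH:9](N)[O:1]C>>[H]/[N:8]=[CH:9]\N.CC[C:7](=O)[O:1]C`. Start with what sits where in `CC[C:7](=O)[NH:8][CH:9](N)[O:1]C`. C7 is the carbonyl carbon of an amide: it carries the ethyl group, the carbonyl oxygen and N8. N8 still has its hydrogen and is bonded on its other side to C9. C9 carries one hydrogen, an amino group and the methoxy oxygen O1. So C7, N8, C9 and O1 make a chain in which only the two ends are unconnected. The products are the methyl ester `CC[C:7](=O)[O:1]C` and the amidine `[H]/[N:8]=[CH:9]\N`. Reading the two sides against each other: C7-O1 forms, N8-C7 breaks, C9-O1 breaks, and C9-N8 rises to a double bond. The reacting atoms form a ring of four atoms at the transition state.

What would one say from the drawings alone? The forecaster reasoned that a ring this tight should give poor overlap, so the barrier should be large. It reasoned that the amino group on C9 would push density toward the new double bond and would ease the departure of O1. It thought the carbonyl oxygen would take up density as O1 adds, and that these helps should keep the cost under that of a bare four-centre shift. The forecaster judged a neutral methoxy oxygen to be a weak nucleophile toward an amide carbonyl. On sequence, the forecaster expected O1 to bond to C7 first, and expected N8-C7 to let go only once that new bond was there. The forecaster pictured an addition and then an elimination over one saddle point, so it expected two stages. It expected the saddle point to lie midway between the two ends in geometry.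

Now along the computed path. Conventions, so I do not have to look them up again: unless something else is named, an energy here is an electronic energy at B3LYP-D3(BJ)/def2-SVP in the gas phase, and a barrier is counted from the minimum at the reactant end of the path; and by bond order is meant the Wiberg bond order in the IAO basis, by charge the IAO charge.

The place to look is just under the top, at the three bonds around O1 and C7: at 51% of the stretch of the path in which the bonds change the electronic energy at B3LYP-D3(BJ)/def2-SVP in the gas phase is 39.7 kcal/mol above the minimum at the reactant end of the path, with C7-O1 at 1.83 Å (bond order 0.43), N8-C7 at 1.56 Å (0.77), C9-O1 at 2.14 Å (0.23). Where is the top itself? The transition state comes at 53% of the stretch of the path in which the bonds change. On that location: the blind forecast that the transition state would be central holds: judged by how far the bond changes have come, the transition state is central.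

The height of the climb comes out as a 39.8 kcal/mol barrier in electronic energy above the minimum at the reactant end of the path at B3LYP-D3(BJ)/def2-SVP in the gas phase. A single-point energy on the same geometries yields a 43.4 kcal/mol barrier in electronic energy above the minimum at the reactant end of the path at ωB97M-V/def2-TZVP//B3LYP-D3(BJ)/def2-SVP in the gas phase. Against the path's own number, the blind forecast of 37.0 kcal/mol for the barrier in electronic energy above the minimum at the reactant end of the path at B3LYP-D3(BJ)/def2-SVP in the gas phase lies 2.8 kcal/mol under the calculated value.

Next, the descent on the product side, where the thing to check is what remains between N8 and C7 and between C9 and O1: at 76% of the stretch of the path in which the bonds change the electronic energy at B3LYP-D3(BJ)/def2-SVP in the gas phase is 29.4 kcal/mol above the minimum at the reactant end of the path, with C7-O1 at 1.47 Å (bond order 0.86), N8-C7 at 1.88 Å (0.35), C9-O1 at 2.43 Å (0.02).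

Which bond moves when? For the oxygen's two bonds, along the path C7-O1 lags behind C9-O1. For the amide bond, along the path N8-C7 lags behind C9-O1. The midpoints of the changes make this concrete: C9-O1 reaches half of its change at 36% of the stretch of the path in which the bonds change, while C7-O1 reaches half of its change at 57% of that stretch. For the remaining bond, N8-C7 reaches half of its change at 64% of that stretch. As for the pair at C7, the blind forecast that C7-O1 would change before N8-C7 along the path has the numbers leaning in its favour: they put C7-O1 ahead, though not by enough on every measure for a firm call. The forecast that the path would run in two stages does not hold: along the path the bonds change in one stage.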